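`CC(C)O[C@@H:9]1[C:4](C)=[CH:6][C:8]1=O`

Notes to self, one step, starting from the drawing. C9 carries the isopropoxy group through its oxygen, plus one hydrogen. C4, next to it, carries the methyl group. C8, on the other side of C9, is the carbonyl carbon, and C6, between C8 and C4, carries one hydrogen. The step as drawn: `CC(C)O[C@@H:9]1[C:4](C)=[CH:6][C:8]1=O>>CC(C)O/[CH:9]=[C:4](\C)[CH:6]=[C:8]=O`. The left-hand molecule holds a four-membered carbon ring, with a double bond between C4 and C6. On the right-hand side the ring is gone. Across the arrow, C8-C9 breaks, C8-C6 rises to a double bond, C4-C9 rises to a double bond and C6-C4 drops to a single bond. So C8 ends up doubly bound to both C6 and its oxygen, and C9 keeps the isopropoxy group on a new double bond to C4.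

As drawn, from left to right, this step is an electrocyclic ring opening of a cyclobutenone to a vinylketene.

What would one say from the structures alone? The forecaster reasoned that the ring would open readily, since the new ketene would be conjugated with the rest of the chain. It reasoned that the lone pair on the oxygen at C9 could feed into the breaking bond, and that this would lower the barrier. The loss of a carbon-carbon single bond should still cost energy. The transition state should sit roughly midway, since C8 and C9 would need to stretch apart and rotate before the new conjugation could set in. A single pericyclic event with no intermediate was expected, so the path should rise and fall smoothly.

Now along the path. What follows is electronic energy at B3LYP-D3(BJ)/def2-SVP in the gas phase wherever nothing else is named, with each barrier counted from the minimum at the reactant end of the path. By bond order is meant the Wiberg bond order in the IAO basis. The bond to look at is C8-C9. 3% into the stretch of the path in which the bonds change, the electronic energy at B3LYP-D3(BJ)/def2-SVP in the gas phase stands at 6.9 kcal/mol above the minimum at the reactant end of the path; C8-C9 is 1.65 Å long (bond order 0.83).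

Where does the transition state lie? The transition state lies at 56% of the stretch of the path in which the bonds change. And the breaking bond C8-C9? C8-C9 is half changed at 52% of that stretch. The blind forecast that the transition state would be central holds: judged by how far the bond changes have come, the transition state is central.

On to the height of that saddle point. The climb comes out as a barrier of 21.6 kcal/mol in electronic energy above the minimum at the reactant end of the path at B3LYP-D3(BJ)/def2-SVP in the gas phase. Beside it stands a barrier of 24.7 kcal/mol in electronic energy above the minimum at the reactant end of the path at ωB97M-V/def2-TZVP//B3LYP-D3(BJ)/def2-SVP in the gas phase. The blind forecast of 24.0 kcal/mol for the barrier in electronic energy above the minimum at the reactant end of the path at B3LYP-D3(BJ)/def2-SVP in the gas phase came out 2.4 kcal/mol too high.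

The shape of the profile comes next: the blind forecast that the path would run in one stage holds: the path runs in one stage.

Back to C8-C9. 99% into the stretch of the path in which the bonds change, the electronic energy at B3LYP-D3(BJ)/def2-SVP in the gas phase stands at 9.3 kcal/mol above the minimum at the reactant end of the path; C8-C9 is 2.51 Å long (bond order 0.09). The point at 99% of that stretch is not the path's end: its energy stands 10.8 kcal/mol above the minimum at the product end of the path. The step has a reaction energy in electronic energy between the minima at the two ends of the path at B3LYP-D3(BJ)/def2-SVP in the gas phase that comes to -1.5 kcal/mol.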